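`CO[C:5]1=[CH:6][C@H:1](C)[C:2](=O)[O:9][CH2:3]1`

Look at the ring before anything else. Six atoms make it up: C5, C6, C1, C2, O9 and C3. C5 carries a methoxy group and is double-bonded to C6, which bears one hydrogen. C1, next door to C6, carries a methyl group and a hydrogen, and it is a stereocentre. C1 is joined to C2, the carbonyl carbon of a ring ester. The ring oxygen O9 links C2 to the methylene C3, and C3 is bonded to C5, which completes the ring. So the methoxy group sits on one end of the ring alkene, and the methyl group sits on the carbon next to its other end, right beside the carbonyl.

The step as drawn is `CO[C:5]1=[CH:6][C@H:1](C)[C:2](=O)[O:9][CH2:3]1>>CO[C:5](/[CH:6]=[CH:1]\C)=[CH2:3].O=[C:2]=[O:9]`.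

The step drawn here, read from left to right, is a retro-hetero-Diels-Alder loss of carbon dioxide from a 3,6-dihydro-2-pyranone to a diene.

Two ring bonds break, C1-C2 and C3-O9. O9-C2 rises to a double bond in the departing carbon dioxide. In what remains, C1-C6 rises to a double bond, C5-C3 rises to a double bond, and C6-C5 drops to a single bond. The methoxy group stays on C5 and the methyl group stays on C1.

How high is the saddle point for this break-up, and how much of that number depends on the level of theory? And what does the step cost or return once the two molecules are apart?

The saddle point and the minima on both sides were optimised at B3LYP-D3(BJ)/def2-SVP in the gas phase. B3LYP/def2-SVP and M06-2X/6-31G(d) are single points on those same structures.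

What follows is electronic energy at B3LYP-D3(BJ)/def2-SVP in the gas phase wherever nothing else is named, with each barrier counted from the reactant at its lowest located minimum.

Now for the shifts, ahead of the barriers themselves. The dispersion term comes up for inspection here: at B3LYP-D3(BJ)/def2-SVP, in electronic energy, the D3(BJ) dispersion term moves the barrier, counted from the reactant at its lowest located minimum, by 0.9 kcal/mol, which counts as about the same. A change of method and basis set is the next thing to look at. Going from B3LYP-D3(BJ)/def2-SVP to M06-2X/6-31G(d)//B3LYP-D3(BJ)/def2-SVP, in electronic energy in the gas phase, raises the barrier, counted from the reactant at its lowest located minimum, by 9.6 kcal/mol.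

What, then, are the barriers themselves? Keeping the structures of the saddle point and of the minima on both sides as B3LYP-D3(BJ)/def2-SVP gave them, the barrier in electronic energy above the reactant at its lowest located minimum in the gas phase is 49.2 kcal/mol at B3LYP-D3(BJ)/def2-SVP, 50.1 kcal/mol at B3LYP/def2-SVP and 58.8 kcal/mol at M06-2X/6-31G(d).

That leaves the two product molecules, each relaxed on its own, set against the ring. The step comes out with a 0.9 kcal/mol reaction energy in electronic energy between the separate, relaxed molecules of the two sides at B3LYP-D3(BJ)/def2-SVP in the gas phase. Beside that stands a -3.8 kcal/mol reaction energy in electronic energy between the separate, relaxed molecules of the two sides at B3LYP/def2-SVP//B3LYP-D3(BJ)/def2-SVP in the gas phase. The third entry is a 7.2 kcal/mol reaction energy in electronic energy between the separate, relaxed molecules of the two sides at M06-2X/6-31G(d)//B3LYP-D3(BJ)/def2-SVP in the gas phase. Outside that comparison, ωB97M-V/def2-TZVP, which benchmarks usually find more accurate, gives this step a barrier of 55.8 kcal/mol and a reaction energy of +1.5 kcal/mol on the same geometries.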